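What does it do to a four-membered ring closure when the group on the carbon that takes the new bond is changed from amino to hydroxy?

What is being compared? The hydroxy member is `C/[N:6]=[C:4](C)/[CH:7]=[CH:2]\O>>C[N:6]1[C@H:2](O)[CH:7]=[C:4]1C`, and the amino member is `C/[N:6]=[C:4](C)/[CH:7]=[CH:2]\N>>C[N:6]1[CH:2](N)[CH:7]=[C:4]1C`. In both, C2-N6 forms, and the product is a ring of four atoms, N6, C2, C7 and C4. As drawn, C2-C7 drops to a single bond, C4-C7 rises to a double bond, and C4-N6 drops to a single bond.

Where does the varied group sit? It stands on C2, an atom that takes up a new bond. Everything beyond that group is the same in the two reactants, `C/N=C(C)/C=C\O` and `C/N=C(C)/C=C\N`.

What remains open? How high is each barrier, how far has the new bond come at each saddle point, and what does each ring closure come to in energy?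

How are the energies counted? For all that comes next, the level is B3LYP-D3/TZVP in the gas phase and the energies are given in electronic energy, unless something else is named; a barrier is counted from the reactant as the data set optimised it on its own. The energies are the RGD1 data set's own, at B3LYP-D3/TZVP; the set assigned each saddle point to its reaction with a trained classifier and reports no path followed from any of them at a DFT level; bond orders and charges are ours, at B3LYP-D3(BJ)/def2-SVP on the data set's geometries.

What does the change do to the barrier? In the calculation, going from the amino member to the hydroxy member lowers the barrier in electronic energy at B3LYP-D3/TZVP in the gas phase (above the reactant as the data set optimised it on its own) by 4.7 kcal/mol, from 51.5 kcal/mol to 46.8 kcal/mol.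

How far has the bond at the substituted carbon come? This is C2-N6, and a word on the measure is needed: the bond orders are of Wiberg's kind, in the IAO basis, at B3LYP-D3(BJ)/def2-SVP on the data set's geometries. Setting the two saddle points side by side, the share of its change in bond order that C2-N6 has made at the transition state of the amino member, 37%, is smaller than that at the transition state of the hydroxy member, 45%.

Where does each transition state stand between its reactant and its product? By the computed bond orders, the transition state of the amino member is early, and the transition state of the hydroxy member is central.

What of the two products, `CC1=C[C@@H](O)N1C` and `CC1=CC(N)N1C`? For the closed rings the computed result is that the reaction energy in electronic energy at B3LYP-D3/TZVP in the gas phase (between the molecules of the two sides, each as the data set optimised it on its own) for the amino member, 28.8 kcal/mol, is higher than that for the hydroxy member, 20.9 kcal/mol.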